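Note to self, the step in question: `CCc1cccc[c:6]1-[c:2]1[n:4][o:3][c:9](=O)[o:1]1>>CCc1cccc[c:6]1[N:4]=[C:2]=[O:1].O=[C:9]=[O:3]`. The forecaster reasoned that the weak N4-O3 bond should be the trigger for everything else. As drawn, C6 of the aryl ring is bonded to C2 of a five-membered ring made of C2, N4, O3, C9 and O1, and the ethyl group stands on the ring carbon next to C6. Three bonds break, namely C6-C2, N4-O3 and C9-O1, and one forms, C6-N4. C2 keeps both N4 and O1, and C9 leaves with O3 and its carbonyl oxygen. The step drawn here, read from left to right, is a loss of carbon dioxide from a dioxazolone to an isocyanate (the Lossen type).

Back to the forecast. As N4-O3 stretched, the ring would open and C9 would let go of O1. The aryl carbon C6 would meanwhile slide from C2 onto N4. The forecaster judged that the barrier would come from breaking N4-O3 and from twisting the aryl ring into a bridging position between C2 and N4. That cost should be partly repaid by the opening of the ring and by the carbon dioxide forming alongside. The forecaster expected the ortho ethyl group to help a little and to hinder a little, with the two effects nearly cancelling. At the top of the climb N4-O3 should be clearly stretched yet still intact. C6-N4 should only be starting to form at that point, with C6 bridging C2 and N4. The forecaster concluded that such a structure would lie roughly midway along the path.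

Now the calculation, and a word on conventions: barriers are counted from the minimum at the reactant end of the path; unless something else is named they are given in electronic energy, in the gas phase, at M06-2X/def2-TZVP//B3LYP-D3(BJ)/def2-SVP. The climb comes out as a barrier of 45.7 kcal/mol in electronic energy above the minimum at the reactant end of the path at M06-2X/def2-TZVP//B3LYP-D3(BJ)/def2-SVP in the gas phase. The blind forecast of 36.0 kcal/mol for the barrier in electronic energy above the minimum at the reactant end of the path at M06-2X/def2-TZVP//B3LYP-D3(BJ)/def2-SVP in the gas phase was 9.7 kcal/mol too low. Across the whole step the calculation gives a reaction energy of -45.1 kcal/mol in electronic energy between the minima at the two ends of the path at M06-2X/def2-TZVP//B3LYP-D3(BJ)/def2-SVP in the gas phase.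

On to the geometry, beginning with the new bond. The optimised structure has a C6-N4 distance of 2.14 Å at the transition state, set against a C6-N4 distance of 1.39 Å at the product end of the path. The blind forecast of 2.00 Å for C6-N4 at the transition state was 0.14 Å too short, which counts as a hit. The nitrogen-oxygen bond comes next: the path goes from an N4-O3 distance of 1.41 Å at the reactant end of the path to an N4-O3 distance of 1.94 Å at the transition state. The forecast of 1.85 Å for N4-O3 was 0.09 Å too short, which counts as a hit. The ring also opens at the carbon end, where the path goes from a C9-O1 distance of 1.38 Å at the reactant end of the path to a C9-O1 distance of 2.04 Å at the transition state. The aryl link runs from a C6-C2 distance of 1.47 Å at the reactant end of the path to a C6-C2 distance of 1.53 Å at the transition state.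

What moves across the top? The structure has a single imaginary frequency of 445i cm-1. In that mode, N4-O3 makes up 42% of the stretching of the four forming and breaking bonds in the imaginary mode, and C9-O1 makes up 37% of the stretching of the four forming and breaking bonds in the imaginary mode. C6-N4 makes up 21% of the stretching of the four forming and breaking bonds in the imaginary mode, and C6-C2 makes up 1% of the stretching of the four forming and breaking bonds in the imaginary mode.

The oxygens are worth a look for charge, but bond orders come along with that, and here by bond order is meant the Wiberg bond order in the IAO basis, by charge the IAO charge, at B3LYP-D3(BJ)/def2-SVP. O1 carries a charge of -0.30 e on O1 at the reactant end of the path, then a charge of -0.46 e on O1 at the transition state. O3 carries a charge of -0.21 e on O3 at the reactant end of the path, then a charge of -0.32 e on O3 at the transition state.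

For the bonds themselves, the transition state shows C6-N4 with a bond order of 0.19 and N4-O3 with a bond order of 0.35. Beside them stand C9-O1 with a bond order of 0.25 and C6-C2 with a bond order of 0.85. Two other bonds belong in the same view: C2-O1 with a bond order of 1.46 and O3-C9 with a bond order of 1.65. Put as progress, C6-N4 stands at 16% of its change in bond order, and C6-C2 stands at 20% of its change in bond order. On the ring side, N4-O3 stands at 65% of its change in bond order, and C9-O1 stands at 75% of its change in bond order. The four forming and breaking bonds have made 44% of their change in bond order on average, with a synchronicity of 0.61 at the transition state. As for the look of the transition state, the blind forecast that the transition state would be central holds: this is a central transition state.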